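`CC(C)O[C@@H]1C[C@@H:7]2[CH:8]=[N:3][C@H:5]1[N:9]=[N:6]2`

Notes to self, reading the drawing: C5 carries a hydrogen, N3, N9 and the ring carbon bearing the isopropoxy group, while C7 carries a hydrogen, C8, N6 and a ring methylene: `CC(C)O[C@@H]1C[C@@H:7]2[CH:8]=[N:3][C@H:5]1[N:9]=[N:6]2>>CC(C)O[C@@H]1C[CH:7]=[CH:8][N:3]=[CH:5]1.[N:6]#[N:9]`. As drawn, from left to right, this step is a retro-Diels-Alder loss of dinitrogen from the bridged adduct of an azine and an alkene or allene. The reactant is a bridged bicycle with C5 and C7 as its bridgeheads. Three bridges of two atoms each join them: N3 doubly bonded to C8, N9 doubly bonded to N6, and the saturated pair made up of the isopropoxy-bearing carbon and the methylene. Two bonds break, C7-N6 and N9-C5, one at each bridgehead, and N6-N9 rises to a triple bond in the departing dinitrogen `[N:6]#[N:9]`. C7-C8 and C5-N3 each rise to a double bond, and N3-C8 drops to a single bond. The organic product `CC(C)O[C@H]1[CH:5]=[N:3][CH:8]=[CH:7]C1` is a six-membered ring with one nitrogen. With N6 and N9 gone, C5 and C7 are each bonded to one hydrogen and two ring atoms. In this class one molecule passes through the saddle point; its barriers here are measured from the reactant at its lowest located minimum, at B3LYP-D3(BJ)/def2-SVP, gas phase, on that level's own geometries and harmonic frequencies. No vibration is ever at rest; what all of them keep at absolute zero is the zero-point energy, and its change enters the barrier. With zero-point energy the barrier of this step reads 6.0 kcal/mol, in electronic energy 8.0 kcal/mol: they differ by the correction, -2.0 kcal/mol. 562 of this class's steps give a median correction of -1.9 kcal/mol; their middle four fifths span -2.0 kcal/mol to -1.7 kcal/mol; the step told here lies at the lower end of that range. Once 1.9 kcal/mol was taken off, the electronic barrier came within the margin, 0.2 kcal/mol, of the barrier with zero-point energy in at least four of five counted steps; estimate a further step likewise. On this step the rule predicts 6.1 kcal/mol, the calculation finds 6.0 kcal/mol, 0.1 kcal/mol away, inside the margin.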